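`C[CH2:7]/[CH:9]=[CH:2]\[CH:5]=[CH2:6]>>C/[CH:7]=[CH:9]/[CH:2]=[CH:5]\[CH3:6]`

`c1ccc([CH2:7]/[CH:9]=[CH:2]\[CH:5]=[CH2:6])cc1>>c1ccc(/[CH:7]=[CH:9]/[CH:2]=[CH:5]\[CH3:6])cc1`

Taken from left to right as drawn, the one reaction is a [1,5]-sigmatropic hydrogen shift and so is the other.

One group separates the two reactions: C7 carries a methyl group in the methyl member and a phenyl ring in the phenyl member. In both members the left-hand side is an open chain of five carbons, running C7, C9, C2, C5, C6. Here C7 is a saturated carbon bearing H7, the double bonds stand between C9 and C2 and between C5 and C6, and C6 is a methylene end. On the right-hand side the double bonds stand between C7 and C9 and between C2 and C5, and C6 carries three hydrogens, the former H7 among them. H7-C6 is the new bond on the right-hand side, and H7-C7 is lost. C7-C9 rises to a double bond and C2-C5 rises to a double bond. C9-C2 drops to a single bond and C5-C6 drops to a single bond. The changed group sits directly on C7, an atom whose bonds change. On the left-hand side it shares C7 with H7, and on the right-hand side it is attached to one end of a double bond.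

A difference of 1.0 kcal/mol or less is too close to call; above that, the lower reaction energy is the more negative or less positive one; reactants and products keep the structures optimised at B3LYP-D3(BJ)/def2-SVP, at whichever level their energy is computed; the four reaction energies are electronic energies, computed for the gas phase; for both members the reaction energy is taken between the reactant and the product, each at its lowest located minimum, right-hand side less left-hand side.

At B3LYP/def2-SVP the reaction energy of the methyl member is -4.0 kcal/mol and that of the phenyl member -8.3 kcal/mol: a difference of 4.3 kcal/mol, and the phenyl member lies lower.

At B3LYP-D3(BJ)/def2-SVP, -3.7 kcal/mol is computed as the reaction energy of the methyl member, -7.4 kcal/mol as that of the phenyl member; the two differ by 3.7 kcal/mol, with the phenyl member the lower.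

Subtracting the methyl member's reaction energy from the phenyl member's gives the energy of a formal exchange: the phenyl member's reaction forwards, the methyl member's backwards.

Putting B3LYP-D3(BJ)/def2-SVP in place of B3LYP/def2-SVP shifts the methyl member's reaction energy by +0.3 kcal/mol and the phenyl member's by +0.9 kcal/mol; with its sign, the difference is -4.3 kcal/mol before and -3.7 kcal/mol after the change, 0.6 kcal/mol apart.

For this class the count runs over 146 pairs, which draw on 105 reactions: by size, reaction energies shift by 0.6 kcal/mol in the median and differences change by 0.4 kcal/mol; eight in ten differences change by no more than 0.8 kcal/mol; for the 77 pairs that can be ranked at B3LYP/def2-SVP, the ranking at B3LYP-D3(BJ)/def2-SVP is the same in 68, reversed in none and too close to call in 9; this pair is part of that count.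

In the case of one more pair from this class, take the difference as it stands at B3LYP/def2-SVP and use that value at B3LYP-D3(BJ)/def2-SVP: eight pairs out of ten stay within 0.8 kcal/mol; in 68 of the 77 ranked pairs the lower member stays the same; the 0.4 kcal/mol of a difference compares with 0.6 kcal/mol for a reaction energy on its own: larger, though not double; whether either level is right in itself, these counts do not say.

This pair: a change of 0.6 kcal/mol in the difference, within the 0.8 kcal/mol that covers eight pairs in ten; the ranking is the same both times: the phenyl member lies lower at B3LYP/def2-SVP and at B3LYP-D3(BJ)/def2-SVP.

How often such an estimate holds was counted on some computed cases of the class; for further cases it may hold less often.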